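The bonds to be made in `[CH2:4]=[N+:5]=[N-:6].CC(=O)N(C)[C:2](C)=[CH2:9]>>CC(=O)N(C)[C@@:2]1(C)[CH2:4][N:5]=[N:6][CH2:9]1` are C4-C2 and N6-C9, and C4-N5 and C2-C9 each drop to a single bond. The step drawn here, read from left to right, is a 1,3-dipolar cycloaddition of a diazo compound to an alkene.

The diazo partner is diazomethane, `[CH2:4]=[N+:5]=[N-:6]`. Its carbon, C4, bears two hydrogens and is doubly bonded to N5. N5 carries a formal positive charge and is doubly bonded to the terminal N6, which carries a formal negative charge. The alkene partner is the enamide `[CH2:9]=[C:2](C)N(C)C(C)=O`, whose double bond joins C2 and C9. C9 is a methylene end with two hydrogens and no other substituent. C2 bears a methyl group and an amide nitrogen. That nitrogen carries a methyl group of its own and an acetyl group, and neither group appears among the bonds that change.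

The two ends of the diazo unit meet the two ends of the alkene in a definite orientation: C4 bonds to C2, the substituted carbon, and the terminal N6 bonds to C9, the methylene end. N5-N6 is drawn as a double bond on both sides of the arrow. The product `CC(=O)N(C)[C:2]1(C)[CH2:4][N:5]=[N:6][CH2:9]1` is a neutral five-membered ring with the nitrogen-nitrogen double bond inside it and no formal charges. C2 is now a quaternary ring carbon bearing the methyl group and the amide nitrogen, and C4 and C9 are ring methylene groups, each bonded to a ring nitrogen.

On geometries from B3LYP-D3(BJ)/def2-SVP throughout: electronic energies in the gas phase, with barriers from the separated molecules. From B3LYP/def2-SVP to B3LYP-D3(BJ)/def2-SVP this step's barrier goes from 26.9 kcal/mol to 19.3 kcal/mol: by -7.6 kcal/mol. Its class, 633 steps computed alike, has a median of -8.4 kcal/mol for that change, with eight of ten from -10.2 kcal/mol to -6.8 kcal/mol: this step lies inside that span. Add the class's median to a barrier at B3LYP/def2-SVP: in eight of ten or more of these steps the sum lay within 1.8 kcal/mol of the barrier at B3LYP-D3(BJ)/def2-SVP; on a next step of the class allow for as much. This step's own sum, 18.5 kcal/mol, misses its barrier at B3LYP-D3(BJ)/def2-SVP by 0.8 kcal/mol: within the allowance.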